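`CO[c:8]1o[cH:2][cH:7][cH:3]1.C[N:6]=[O:4]>>CO[C@:8]12O[C@H:2]([CH:7]=[CH:3]1)[N:6](C)[O:4]2`

`CC[c:8]1o[cH:2][cH:7][cH:3]1.C[N:6]=[O:4]>>CC[C@:8]12O[C@H:2]([CH:7]=[CH:3]1)[N:6](C)[O:4]2`

Taken from left to right as drawn, the one reaction is a hetero-Diels-Alder reaction of a diene with a heterodienophile and so is the other.

The methoxy member and the ethyl member share one partner: nitrosomethane, with its methyl on N6 and its double bond to O4. Beside it on the left-hand side of each reaction stands a furan ring, running from C8 through the ring oxygen to C2, then C7, C3 and back to C8. The right-hand side of each reaction is a single bicyclic molecule. It has two new bonds, C2-N6 and C8-O4, which link C2 and C8 through the N6-O4 unit. N6-O4 drops to a single bond. C2-C7 drops to a single bond, and so does C3-C8. C7-C3 rises to a double bond. The one group that differs sits on C8: a methoxy group, joined through its oxygen, in the methoxy member, and an ethyl group, joined through its methylene carbon, in the ethyl member. It stands directly on an atom whose bonds change. On the left-hand side, C8 is the ring carbon bearing the group, bonded to the ring oxygen and C3. On the right-hand side, that same carbon also holds O4. At C2, the other carbon that takes a new bond, a hydrogen stands in the corresponding place.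

One definition serves both members: right-hand side less left-hand side, taken between the separate, relaxed molecules of the two sides; only the kind of energy changes; level and medium stay B3LYP-D3(BJ)/def2-SVP and the gas phase; reactants and products keep the structures optimised at B3LYP-D3(BJ)/def2-SVP, where their harmonic frequencies are computed as well; which member has the lower, that is the more negative, reaction energy is said only for differences above 1.0 kcal/mol; in the free energies the temperature is 298.15 K and each molecule is an ideal gas at 1 atm; where two molecules become one, the free motion of two is traded for vibration in one, and the entropy so lost puts the reaction energy in free energy above the electronic one.

In electronic energy, -10.2 kcal/mol is computed as the reaction energy of the methoxy member, -6.0 kcal/mol as that of the ethyl member; the difference comes to 4.2 kcal/mol, and the lower value belongs to the methoxy member.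

For the reaction energy in free energy the calculation returns 6.9 kcal/mol for the methoxy member and 11.7 kcal/mol for the ethyl member: the methoxy member is lower in reaction energy by 4.8 kcal/mol.

The ethyl member's reaction energy less the methoxy member's equals the energy of an exchange on paper, in which the ethyl member's reaction runs forwards and the methoxy member's backwards.

As the kind of energy changes, the methoxy member's reaction energy shifts by +17.1 kcal/mol, the ethyl member's by +17.7 kcal/mol: the difference goes from +4.2 kcal/mol to +4.8 kcal/mol, a change of 0.6 kcal/mol.

Within the class (479 counted pairs from 470 reactions), the median sizes are 18.9 kcal/mol for the shift of a reaction energy and 0.3 kcal/mol for the change of a difference; in eight pairs out of ten the change stays at 0.7 kcal/mol or less; of 337 pairs with a lower member in electronic energy, that member is still the lower in free energy in 317, the other one in none, and the call is too close in 20; this pair was itself counted.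

In the case of one more pair from this class, the difference in free energy can be put equal to the one in electronic energy, a rule that is off by 0.7 kcal/mol or less eight times out of ten; of the 337 ranked pairs the ranking survives in 317; one reaction energy alone shifts by 18.9 kcal/mol in the median, at least double the 0.3 kcal/mol of a difference; the accuracy of the harmonic treatment is not what these counts test.

This pair: a change of 0.6 kcal/mol in the difference, within the 0.7 kcal/mol that covers eight pairs in ten; and the methoxy member keeps the lower reaction energy from electronic energy to free energy.

How often such an estimate holds was counted on some computed cases of the class; for further cases it may hold less often.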